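In `C[C:2](=O)[O:9]/[CH:3]=[CH:4]\[C:1](c1cccc(F)c1)=[O:6]>>C[C:2](=O)[O:6]/[C:1](c1cccc(F)c1)=[CH:4]\[CH:3]=[O:9]`, C2 carries a methyl group and a doubly bonded oxygen that bears no label, and both stay on C2 from one side of the arrow to the other. The third substituent of C2 is O9 on the left and O6 on the right. C1 carries a phenyl ring on both sides, and that ring bears one fluorine at a meta position, two ring bonds away from the ring carbon attached to C1. C3 and C4 each carry one hydrogen on both sides, and neither bears any further group. The two oxygens between which C2 moves therefore stand on different carbons: O9 on C3, which bears a hydrogen, and O6 on C1, which bears the aryl ring.

The step drawn here, read from left to right, is a 1,5-shift of an acyl group between the two oxygens of an enol ester of a 1,3-dicarbonyl compound.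

The reactant `C[C:2](=O)[O:9]/[CH:3]=[CH:4]\[C:1](=[O:6])c1cccc(F)c1` has its acyl group on O9, and O9 is attached to C3, one carbon of the double bond between C3 and C4. From C4 the chain runs on to C1, a ketone carbon whose oxygen is O6. The product `C[C:2](=O)[O:6]/[C:1](=[CH:4]\[CH:3]=[O:9])c1cccc(F)c1` has the same five-atom chain with the acyl group on O6. There, O6 is attached to C1, one carbon of the double bond between C1 and C4, and C3 with O9 has become an aldehyde group.

Between these two structures, one bond forms and one breaks, and C2 is the atom they share: O6-C2 forms and O9-C2 breaks. The four remaining changes lie within the chain. C1-C4 rises to a double bond, and C3-O9 rises to a double bond. O6-C1 drops to a single bond, and C4-C3 drops to a single bond. The methyl group, the unlabelled oxygen, the aryl ring and its fluorine take part in none of these six changes. Every changing bond lies either within the chain of O6, C1, C4, C3 and O9 or between one of its two end atoms and C2.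

At B3LYP-D3(BJ)/def2-SVP in the gas phase: electronic energies, counted from the minimum at the reactant end of the path; a bond's progress is the share made of its change in Wiberg bond order between the path's two ends. 12.1 kcal/mol up to the saddle point, 0.0 kcal/mol from end to end of the path. At the saddle point O6-C2 measures 1.76 Å (bond order 0.45) and O9-C2 measures 1.77 Å (bond order 0.45). The 73 steps of its class, computed alike, have a median of 50% for how far the two forming and breaking bonds have come at the saddle point, and eight of ten lie between 49% and 51%; here it is 50% on the mean: this step lies at that median. Cut in two at their median reaction energy, +0.3 kcal/mol, these steps part so: the half with the lower reaction energies has its saddle points at a median of 50%, the other half at 51%: in this class the two halves do not part clearly; this step is of the half with the lower reaction energies. Three classes, computed alike and ordered by their median reaction energies, each with that median and, behind it, the median of how far the bonds have come at its saddle points: a Diels-Alder reaction with an alkyne as the dienophile, 78 steps: -54.9 kcal/mol, 29%; a transfer of two hydrogens from an amine borane to an imine, 36 steps: -19.1 kcal/mol, 38%; this step's class, 73 steps: +0.3 kcal/mol, 50%.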